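`c1coc([C@H:6]2[N:7]=[CH:2][CH2:8]2)c1`

The bonds that have to change are C8-C6, C8-C2, N7-C6 and C2-N7, all of them between the labelled atoms of `c1coc([C@H:6]2[N:7]=[CH:2][CH2:8]2)c1>>c1coc(/[CH:6]=[N:7]/[CH:2]=[CH2:8])c1`. Of these four, C8-C6 is the one that breaks. The other three keep their atoms joined and differ in bond order between the two sides.

What stands on the left? The reactant is a four-membered ring of three carbons and one nitrogen. It holds one double bond, between the nitrogen and a ring carbon, and it carries a furan ring as its one substituent.

The step drawn here, read from left to right, is a four-electron ring opening of a 1-azetine.

What stands on the right? The product is an open chain with the furan ring at one end and a methylene group at the other. Between them run a carbon, the nitrogen and a second carbon, and the chain holds two double bonds with a single bond between them. One molecule goes in and one comes out, and both have the same atoms.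

What happens to the bonds of the reacting atoms? C8-C6 breaks, and the ring opens there. N7-C6 rises to a double bond. C2-N7 drops to a single bond. C8-C2 rises to a double bond. All of this is drawn as one step, and no hydrogen changes its place.

What does each of these atoms carry? C6 bears the furan ring, attached through the furan carbon next to the furan oxygen, and one hydrogen. On the left C6 is also bonded to N7 and C8, and it is drawn as a stereocentre. On the right it is bonded to N7 alone among the labelled atoms, and the stereocentre is gone.

And the other three? N7 carries no substituent: it is bonded to C6 and C2 on both sides. C2 bears one hydrogen on both sides. C8 bears two hydrogens on both sides, and it ends up as the methylene end of the chain, bonded to C2 alone. The furan ring therefore stands directly on C6, at one end of the breaking bond, and hydrogens are the sole substituents at the other three atoms.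

A bond's progress is the share made of its change in Wiberg bond order from end to end of the path; the energies, electronic, in the gas phase, at B3LYP-D3(BJ)/def2-SVP, count from the minimum at the reactant end of the path. The barrier comes to 24.8 kcal/mol, the reaction energy to -13.9 kcal/mol. The saddle point has C8-C6 at 2.09 Å (bond order 0.56). The breaking bond has come 45% of its way at the saddle point; the 284 steps of its class computed alike show a median of 46%, eight of ten between 44% and 50%: this step lies at the lower edge of that span. These steps split at their median reaction energy, -6.2 kcal/mol: the more downhill half has its saddle points at a median of 45%, the other half at 47%: in this class the bonds have come less far at the saddle points of the more downhill steps; this step is of the more downhill half. Over 87 classes computed alike the classes' saddle points lie at a median of 27% in the most downhill third of the classes, by their median reaction energies (-107.9 kcal/mol to -31.5 kcal/mol), of 39% in the middle third and of 51% in the third at the uphill end (-9.5 kcal/mol to +39.7 kcal/mol); this step's class, at -6.2 kcal/mol, stands in the last third; for related steps textbooks know this direction, the more downhill the earlier the saddle point, as the Hammond postulate.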